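I start with what the forecaster could see. It had the structures, the bonds that change, the level, the medium and the question. It had no number from the calculation. I take the same seat. Here is the step as drawn: `Cl[C:5]#[N+:4][N-:6]c1ccccc1.C[C:8]#[C:2]c1ccoc1>>C[c:8]1[n:6](-c2ccccc2)[n:4][c:5](Cl)[c:2]1-c1ccoc1`. As drawn, from left to right, this step is a 1,3-dipolar cycloaddition of a nitrile imine to an alkyne. Partner A is `Cl[C:5]#[N+:4][N-:6]c1ccccc1`, which bears N4, C5 and N6, and partner B is `C[C:8]#[C:2]c1ccoc1`, which bears C2 and C8.

I read the labels. C5 carries the chlorine. N6 carries the phenyl group. N4 sits between them. C2 carries the furyl group and C8 carries the methyl group. Two bonds form: C5-C2 and N6-C8. The product holds a five-membered ring.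

Now the forecaster's reasoning. The forecaster argued that the triple bond would have to bend substantially. It reasoned that the in-plane pi bond of an alkyne would be less polarizable than that of an alkene. The chlorine on C5 should lower the empty orbital of partner A. The furyl group should raise the filled orbital of partner B. That should give a reasonable electronic match. The phenyl group on N6 was thought to get in the way. The forecaster guessed one value for the enthalpy barrier from these points.

I turn to the lengths. The forecaster reasoned that C5 would carry most of the empty orbital of partner A. It thought the furyl group would make C2 the more polarizable carbon. The forecaster expected C5-C2 to be the shorter forming bond at the transition state, and it expected N6-C8 to be the longer one.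

Last, the look of the transition state. The forecaster reasoned that closing the new ring would make the step strongly exothermic. It concluded that the transition state would be early.

Now I open the calculation. Here the level is ωB97X-D/def2-TZVP//B3LYP-D3(BJ)/def2-SVP in the gas phase, energies are told in enthalpy and a barrier is measured from the complex of the two partners, save where something else is named. How high is the climb? Keeping the structures of the saddle point and of the minima on both sides as B3LYP-D3(BJ)/def2-SVP gave them, the barrier in enthalpy above the complex of the two partners in the gas phase is 7.7 kcal/mol at B3LYP-D3(BJ)/def2-SVP, 5.6 kcal/mol at B3LYP-D3(BJ)/6-31G(d), 8.8 kcal/mol at M06-2X/6-31G(d), 9.7 kcal/mol at ωB97X-D/6-311+G(d,p) and 10.9 kcal/mol at ωB97X-D/def2-TZVP. The blind forecast of 14.0 kcal/mol for the barrier in enthalpy above the complex of the two partners at ωB97X-D/def2-TZVP//B3LYP-D3(BJ)/def2-SVP in the gas phase turned out 3.1 kcal/mol too high.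

Where does the path go from the saddle point? The path runs in one stage. The step comes with a -106.1 kcal/mol reaction energy at ωB97X-D/def2-TZVP//B3LYP-D3(BJ)/def2-SVP in the gas phase, in enthalpy, between the minima at the two ends of the path.

I commit to the saddle point next. It carries a single imaginary frequency of 277i cm-1. I look at the carbon-carbon contact. The optimised structure has C5-C2 measuring 2.34 Å at the transition state. The forecast of 2.22 Å for C5-C2 turned out 0.12 Å too short, which counts as a hit. Then the contact at nitrogen. The same structure has N6-C8 measuring 2.53 Å. The forecast of 2.55 Å for N6-C8 turned out 0.02 Å too long, which counts as a hit.

What does each partner pay to reach this geometry? The electronic distortion energy of partner B at B3LYP-D3(BJ)/def2-SVP in the gas phase, 6.4 kcal/mol, is smaller than that of partner A, 8.3 kcal/mol. And between the two? The calculation puts it at an electronic interaction energy of -12.2 kcal/mol between the two distorted partners at the transition state at B3LYP-D3(BJ)/def2-SVP in the gas phase.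

I need one convention now. By bond order is meant the Wiberg bond order in the IAO basis, by charge the IAO charge, at B3LYP-D3(BJ)/def2-SVP. The forming bonds stand at a bond order of 0.20 for C5-C2 at the transition state and a bond order of 0.15 for N6-C8. The bonds of the old framework show a bond order of 1.41 for N4-N6, a bond order of 2.00 for C5-N4 and a bond order of 2.52 for C2-C8. The path closes with C5-C2 measuring 1.43 Å at the product end of the path and N6-C8 measuring 1.38 Å. On average the two forming bonds stand at 14% of their change in bond order at the transition state. The blind forecast that the transition state would be early holds: this is an early transition state.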